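`C/[N:6]=[C:2](\c1ccc(C2CCC2)cc1)[N:7]=[N+:4]=[N-:9]`

Which bonds have to be made and broken here: does N6-N9 form, and what becomes of N6-C2, C2-N7 and N4-N9?

Here is the step as drawn: `C/[N:6]=[C:2](\c1ccc(C2CCC2)cc1)[N:7]=[N+:4]=[N-:9]>>C[n:6]1[c:2](-c2ccc(C3CCC3)cc2)[n:7][n:4][n:9]1`. The step drawn here, read from left to right, is an azide-tetrazole ring closure.

Let us begin with the bonds. One bond forms, N6-N9, and no bond breaks. The other three bonds you name stay in place and become part of an aromatic ring.

Now look at what carries them in the reactant. C2 is the central carbon, with a double bond to N6, a single bond to N7 and a single bond to a benzene ring. N6 bears a methyl group. N7 opens the azide chain of N7, N4 and N9, drawn with a positive formal charge on N4 and a negative formal charge on N9, the terminal atom of the chain. As drawn, the methyl group and the azide chain stand on opposite sides of the N6-C2 double bond. The benzene ring carries a cyclobutyl group para to C2, away from all the bonds in question.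

The new bond N6-N9 joins the two ends of this one molecule. The product has a new five-membered ring of one carbon and four nitrogens, and it has no formal charges. The methyl group now stands on a ring nitrogen, and the cyclobutylphenyl group stands on the ring carbon. Write that ring with alternating single and double bonds: C2-N7 gains double-bond character, N6-C2 and N7-N4 drop to single bonds, and N4-N9 is drawn double on both sides of the arrow.

Geometries from B3LYP-D3(BJ)/def2-SVP; on them electronic energies in the gas phase, barriers from the reactant at its lowest located minimum. From B3LYP/def2-SVP to B3LYP-D3(BJ)/def2-SVP this step's barrier goes from 13.6 kcal/mol to 13.0 kcal/mol: by -0.6 kcal/mol. That move has a median of -0.6 kcal/mol in its class (355 steps computed alike) and runs from -1.0 kcal/mol to -0.5 kcal/mol in eight of ten: this step lies inside that span. In eight of ten or more of these steps the class's median, added to the barrier at B3LYP/def2-SVP, gave the barrier at B3LYP-D3(BJ)/def2-SVP to within 0.4 kcal/mol: on a next step of the class computed alike allow for that much. Tried on this step: 13.0 kcal/mol expected, 13.0 kcal/mol found at B3LYP-D3(BJ)/def2-SVP: off by 0.0 kcal/mol, inside the allowance.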